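Which groups sit on or next to the reacting atoms in `[F:2][C:5][F:3].N#CC[C:9]#[C:6]C(F)(F)F>>N#CC[C:9]1=[C:6](C(F)(F)F)[C@@:5]1([F:2])[F:3]`? In the carbene `[F:2][C:5][F:3]`, carbon C5 bears the two fluorine atoms F2 and F3 and no other atom. In the alkyne `N#CC[C:9]#[C:6]C(F)(F)F`, the triple bond joins C9 and C6. C6 bears the trifluoromethyl group, and C9 bears a methylene group that carries the cyano group.

The step drawn here, read from left to right, is an addition of a singlet carbene to an alkyne (a cyclopropene forms).

Which bonds change, and between which atoms? Two bonds form, C5-C9 and C5-C6, and both start from the one carbene carbon and end on the two carbons of the triple bond. C9-C6 drops to a double bond.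

What is new in the product `N#CC[C:9]1=[C:6](C(F)(F)F)[C:5]1([F:2])[F:3]`? It holds a three-membered ring of C5, C6 and C9, and the double bond between C9 and C6 lies inside that ring. C5 is now a ring carbon with F2 and F3 on it, C6 a ring carbon with the trifluoromethyl group, and C9 a ring carbon with the methylene group.

One level throughout, B3LYP-D3(BJ)/def2-SVP, gas phase, geometries and harmonic frequencies included; in this class two molecules meet at the saddle point; each barrier is taken from the separated molecules. To the electronic barrier is added the change in zero-point energy, the energy that a molecule's vibrations keep even at absolute zero. For this step the calculation gives 4.1 kcal/mol in electronic energy and 5.0 kcal/mol with zero-point energy: its correction is +0.9 kcal/mol. In the 94 steps counted for this class the median correction is +0.8 kcal/mol, four in five from +0.6 kcal/mol to +0.9 kcal/mol; this step's correction lies at the upper end of that range. The rule to carry over: electronic barrier plus 0.8 kcal/mol gives the barrier with zero-point energy, within 0.2 kcal/mol for at least four in five counted steps. Applied here the rule yields 4.9 kcal/mol, the calculation 5.0 kcal/mol; that leaves 0.1 kcal/mol, which is inside the margin. With the geometries unchanged, a better level, ωB97M-V/def2-TZVP, gives this step an electronic barrier of 11.8 kcal/mol.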